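Which bonds have to be made and broken in `C[C:5]1=[C:8](c2ccc(C#N)cc2)[CH2:9][S:6](=O)(=O)[CH2:2]1>>C[C:5]([C:8](c1ccc(C#N)cc1)=[CH2:9])=[CH2:2].O=[S:6]=O`? As drawn, from left to right, this step is a cheletropic loss of sulfur dioxide from a 3-sulfolene to a diene.

Two bonds break, C9-S6 and C2-S6, and they are the two bonds that tie the sulfur atom S6 to carbon. Three further bonds change their order: C9-C8 rises to a double bond, C5-C2 rises to a double bond, and C8-C5 drops to a single bond. Among the atoms that react, no two that stand apart in the reactant become bonded: each carbon-carbon link of the product is already drawn in the ring.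

What is the reactant, then? It is a five-membered ring, whose atoms run C5, C8, C9, S6, C2 and back to C5. S6 is the one atom of the ring that is not carbon, and it is a sulfone sulfur, with two oxygen atoms double-bonded to it. C8-C5 is the one double bond of the ring. C9 and C2 are methylene carbons, and each stands between S6 and a carbon of that double bond.

What sits at the reacting atoms? C5 carries a methyl group. C8 carries a phenyl ring with a cyano group in the para position. C9 and C2 carry hydrogen alone.

What is there at the end? S6 leaves with its two oxygen atoms as `O=S=O`. The open chain `[CH2:2]=[C:5](C)[C:8](=[CH2:9])c1ccc(C#N)cc1` remains, with methylene ends at C2 and C9.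

Both barriers are electronic energies in the gas phase, counted from the reactant at its lowest located minimum, on geometries from B3LYP-D3(BJ)/def2-SVP. At B3LYP-D3(BJ)/def2-SVP this step's barrier is 20.3 kcal/mol, at B3LYP-D3(BJ)/def2-TZVP 26.9 kcal/mol: a move by +6.6 kcal/mol. Over 477 steps of the class, computed alike, that change has a median of +5.2 kcal/mol; its middle eight tenths run from +3.7 kcal/mol to +6.3 kcal/mol: this step lies over the upper end of that span. In eight of ten or more of these steps the class's median, added to the barrier at B3LYP-D3(BJ)/def2-SVP, gave the barrier at B3LYP-D3(BJ)/def2-TZVP to within 1.5 kcal/mol: on a next step of the class computed alike allow for that much. For this step the sum is 25.5 kcal/mol and the barrier at B3LYP-D3(BJ)/def2-TZVP 26.9 kcal/mol: 1.4 kcal/mol apart, within the allowance. On the same geometries the more reliable ωB97M-V/def2-TZVP gives this step a barrier of 34.6 kcal/mol.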